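How high is the barrier for this ring closure, and what does its transition state look like?

Let us begin with what the forecaster could see and what it could not. It had the reaction as drawn, `C[C:7](=[O:4])[C:10](C1CCCC1)=[C:2]=[O:9].[CH:1]#[CH:8]>>C[c:7]1[o:4][cH:1][cH:8][c:2](=[O:9])[c:10]1C1CCCC1`, along with the bonds that change, the level and the medium. It had none of the calculation's numbers, so everything it said came from reading structures.

The step drawn here, read from left to right, is a [4+2] cycloaddition of an alpha-oxoketene with an alkyne to a 4H-pyran-4-one. Partner A is `C[C:7](=[O:4])[C:10](=[C:2]=[O:9])C1CCCC1`, which bears C2, O4, C7, O9 and C10, and partner B is `[CH:1]#[CH:8]`, which bears C1 and C8.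

Read the drawing with me before any reasoning starts. In partner A, O4 is double-bonded to C7, which carries a methyl group and is joined to C10. C10 carries the cyclopentyl ring and is double-bonded to C2, and C2 is double-bonded to O9. The chain O4, C7, C10, C2 therefore offers two ends. Partner B is a triple bond between C1 and C8, each carbon with one hydrogen. Two bonds form: O4-C1 joins one end of the chain to one alkyne carbon, and C2-C8 joins the other end to the other carbon. The drawn product carries a six-membered ring with one oxygen in it, and a carbonyl oxygen stands outside that ring.

Now follow the reasoning from those structures. The forecaster reasoned that the new ring should make the step strongly downhill. It reasoned that such a step should have its transition state on the reactant side, early on the path.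

The forecaster thought the central ketene carbon C2 highly electrophilic and easy to attack. It expected C2-C8 to be well developed at the transition state. The forecaster argued that O4 must reach a carbon of an unpolarised triple bond, so O4-C1 should stay much longer than C2-C8.

The forecaster reasoned that an alkyne with no activating group would face a barrier noticeably above that of an activated partner. The forecaster expected the methyl and cyclopentyl groups to raise it slightly. The forecaster argued that the electrophilic ketene carbon should keep it below that of an all-carbon cycloaddition of two unactivated partners. The forecaster guessed a figure for the barrier and a length for each of the two forming bonds.

Now to the calculation, one item at a time. Start with the path: along the path the bonds change in one stage, through a saddle point with a single imaginary frequency of 472i cm-1. Of the stretching of the two forming bonds in the imaginary mode, O4-C1 makes up 30%, and of the stretching of the two forming bonds in the imaginary mode, C2-C8 makes up 70%.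

Take the carbon-carbon contact next. The optimised saddle point has a C2-C8 distance of 2.08 Å at the transition state. The forecast of 2.05 Å for C2-C8 was 0.03 Å too short, which counts as a hit.

The oxygen end comes now, and the same structure has an O4-C1 distance of 2.17 Å. The forecast of 2.55 Å for O4-C1 was 0.38 Å too long.

For scale, the finished ring has an O4-C1 distance of 1.35 Å at the product end of the path and a C2-C8 distance of 1.46 Å.

One convention for what comes next: by bond order is meant the Wiberg bond order in the IAO basis, by charge the IAO charge, at B3LYP-D3(BJ)/def2-SVP. Back at the saddle point, partner A shows a bond order of 1.22 for C7-C10 at the transition state, a bond order of 1.40 for C10-C2 and a bond order of 1.59 for O4-C7. Its ketene end has a bond order of 1.95 for C2-O9, and partner B has a bond order of 2.54 for C1-C8.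

Charge moves across the gap as well: partner A has taken up 0.11 e of charge at the transition state, and partner B has given up 0.11 e of charge at the transition state.

How far have the new bonds come at this point? In the computed structure, the bond order of C2-C8 at the transition state, 0.33, is larger than that of O4-C1, 0.20. C2-C8 stands at 31% of its change in bond order at the transition state, and O4-C1 stands at 17% of its change in bond order. The two forming bonds have made 24% of their change in bond order on average, and the saddle point has a synchronicity of 0.71 at the transition state. The blind forecast that the transition state would be early holds: the transition state is early.

That leaves the energy, and it needs one convention of its own: the level is ωB97M-V/def2-TZVP//B3LYP-D3(BJ)/def2-SVP in the gas phase and the energies are given in electronic energy, unless something else is named; a barrier is counted from the separated molecules. Between the two ends of the step stands a -58.8 kcal/mol reaction energy in electronic energy between the separate, relaxed molecules of the two sides at ωB97M-V/def2-TZVP//B3LYP-D3(BJ)/def2-SVP in the gas phase.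

What does it cost to bring the partners into shape? The 18.6 kcal/mol of electronic energy to distort partner A, the 7.3 kcal/mol of electronic energy to distort partner B and the electronic interaction energy of -7.4 kcal/mol between them add up to the barrier of 18.5 kcal/mol in electronic energy above the separated molecules at B3LYP-D3(BJ)/def2-SVP in the gas phase. The electronic distortion energy of partner B at B3LYP-D3(BJ)/def2-SVP in the gas phase, 7.3 kcal/mol, is smaller than that of partner A, 18.6 kcal/mol.

Last comes the climb itself. In the calculation, on the geometries optimised at B3LYP-D3(BJ)/def2-SVP, the saddle point's and those of the minima on both sides, the barrier in electronic energy above the separated molecules in the gas phase comes to 18.5 kcal/mol at B3LYP-D3(BJ)/def2-SVP, 26.6 kcal/mol at M06-2X/def2-TZVP, 25.0 kcal/mol at ωB97X-D/6-311+G(d,p), 22.7 kcal/mol at ωB97X-D/def2-SVP and 25.1 kcal/mol at ωB97M-V/def2-TZVP. The blind forecast of 26.0 kcal/mol for the barrier in electronic energy above the separated molecules at ωB97M-V/def2-TZVP//B3LYP-D3(BJ)/def2-SVP in the gas phase was 0.9 kcal/mol too high, which counts as a hit.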